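Student: If I put one extra methyl group on the carbon that loses its hydrogen, what does that do to the barrier of this ring closure?

Tutor: Look at the drawn structures before anything else. The methyl member is `[H]/N=C(\C[CH:2](C)C)[C:4](=O)[OH:8]` and the hydrogen member is `[H]/N=C(\C[CH2:2]C)[C:4](=O)[OH:8]`. In both, C4 is the acid carbon and bears the hydroxyl oxygen O8, and C2 is a saturated carbon that bears H2. Between reactant and products C2-C4 forms and O8-H2 forms, while C2-H2 breaks and C4-O8 breaks. The products are water and a four-membered ring ketone that keeps the imine. The four reacting atoms form a ring of four at the transition state. The group that varies sits directly on C2, an atom that gives up one bond and takes on another. The whole step for the methyl member is `[H]/N=C(\C[CH:2](C)C)[C:4](=O)[OH:8]>>[H]/N=C1\C[C:2](C)(C)[C:4]1=O.[OH2:8]`.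

From the structures alone, the forecaster reasoned that C2 would be an unsaturated centre at the saddle point, which a methyl group should stabilise. It reasoned that a tertiary bond to hydrogen should cost less to break than a secondary one. The forecaster thought the extra branch should also help to bring the two carbons near each other. Against this it expected a penalty for building a quaternary carbon inside a small ring, and it judged that the electronic help should outweigh that penalty.

Now the energies, and their convention comes with them: the level is B3LYP-D3/TZVP in the gas phase and the energies are given in electronic energy, unless something else is named; a barrier is counted from the reactant as the data set optimised it on its own. The energies are the RGD1 data set's own, at B3LYP-D3/TZVP; the set assigned each saddle point to its reaction with a trained classifier and reports no path followed from any of them at a DFT level; bond orders and charges are ours, at B3LYP-D3(BJ)/def2-SVP on the data set's geometries. For the two barriers the calculation finds that the barrier in electronic energy at B3LYP-D3/TZVP in the gas phase (above the reactant as the data set optimised it on its own) of the methyl member and that of the hydrogen member lie 0.5 kcal/mol apart, which counts as about the same. On the barriers of the pair: the blind forecast that the methyl member would have the lower barrier does not hold: the barrier in electronic energy at B3LYP-D3/TZVP in the gas phase (above the reactant as the data set optimised it on its own) for the hydrogen member, 87.5 kcal/mol, and that for the methyl member, 87.0 kcal/mol, are about the same.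

Next come the two saddle points. For what follows, by bond order is meant the Wiberg bond order in the IAO basis, at B3LYP-D3(BJ)/def2-SVP on the data set's geometries. The varied group stands on C2. The bond to ask about next is C2-H2: at the transition state of the methyl member, C2-H2 is further along than C2-C4, and at the transition state of the hydrogen member, C2-C4 is less advanced than C2-H2. Then the bond between C4 and O8: C4-O8 is further along than C2-C4 at the transition state of the methyl member, and at the transition state of the hydrogen member, C2-C4 is less advanced than C4-O8. Within the hydrogen member, at the transition state of the hydrogen member, C2-H2 and C4-O8 are about equally far along. The calculation gives lengths of 2.14 Å for C2-C4 and 1.22 Å for O8-H2 and 1.48 Å for C2-H2 and 1.90 Å for C4-O8 at the transition state of the methyl member. Beside it stand lengths of 2.11 Å for C2-C4 and 1.21 Å for O8-H2 and 1.47 Å for C2-H2 and 1.87 Å for C4-O8 at the transition state of the hydrogen member. Side by side, the two members are about the same in the C2-C4 distance, the O8-H2 distance, the C2-H2 distance, the mean share of their change in bond order that the four forming and breaking bonds have made and the synchronicity, all at the transition state. As to position, the transition state is central in both members. What remains is the product side, where the calculation finds that the reaction energy in electronic energy at B3LYP-D3/TZVP in the gas phase (between the molecules of the two sides, each as the data set optimised it on its own) for the methyl member, 32.4 kcal/mol, is lower than that for the hydrogen member, 34.2 kcal/mol.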